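`O[c:2]1[nH][cH:5][cH:4][cH:1]1`

The bonds to be made and reordered among C1, C2, C4 and C5 are read from `O[c:2]1[nH][cH:5][cH:4][cH:1]1>>O[C@:2]12N[C@H:5]1[CH:4]=[CH:1]2`. The bonds that change in this step: a carbon-carbon bond forms, an aromatic carbon-carbon bond becomes a double bond, two aromatic carbon-carbon bonds become single bonds and two aromatic carbon-nitrogen bonds become single bonds; the members of its class, steps that start from one molecule, drawn from two public data sets and recomputed here, share this pattern. The class takes in which changing bonds share an atom and leaves out all else in a structure; in size the members go up to 9 non-hydrogen atoms. The reactant, `O[c:2]1[cH:1][cH:4][cH:5][nH]1`, is a pyrrole with a hydroxyl group on a ring carbon: its five-membered ring holds four carbons and one nitrogen, and that nitrogen carries a hydrogen. C2 bears the hydroxyl group and stands between the ring nitrogen and C1; C5 is the other carbon bonded to the nitrogen, and C4 lies between C5 and C1. C1, C4 and C5 each bear one hydrogen. Drawn with alternating bonds, the ring has its double bonds at C2-C1 and C5-C4, with C1-C4 single. The new bond C2-C5 forms across the ring, between the two carbons that flank the nitrogen. C2-C1 drops to a single bond, C5-C4 drops to a single bond, and C1-C4 rises to a double bond. The product, `O[C@@:2]12[CH:1]=[CH:4][C@@H:5]1N2`, is a bicycle of two rings that share one carbon-carbon bond: a three-membered ring containing the nitrogen and a four-membered ring of carbons with one double bond. In it C2 bears the hydroxyl group, C5 bears one hydrogen, and both are drawn as stereocentres. On geometries from B3LYP-D3(BJ)/def2-SVP throughout: electronic energies in the gas phase, with barriers from the minimum at the reactant end of the path. From B3LYP-D3(BJ)/def2-SVP to ωB97M-V/def2-TZVP this step's barrier goes from 99.9 kcal/mol to 96.6 kcal/mol: by -3.3 kcal/mol. That move has a median of -2.7 kcal/mol in its class (60 steps computed alike) and runs from -3.5 kcal/mol to -1.8 kcal/mol in eight of ten: this step lies inside that span. What carries over to a next step computed alike is the barrier at B3LYP-D3(BJ)/def2-SVP plus the class's median, with an allowance of 0.9 kcal/mol, as an estimate of the barrier at ωB97M-V/def2-TZVP: of the steps counted, eight of ten or more bear that out. On this step itself the barrier at B3LYP-D3(BJ)/def2-SVP lies 3.3 kcal/mol from the one at ωB97M-V/def2-TZVP; the median added brings it to 97.2 kcal/mol, 0.6 kcal/mol away: within the allowance. The 60 steps counted include this step.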